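Let us start with what stands around the reacting atoms. In `COc1cccc[n:2]1` the ring nitrogen is N2, and a methoxy group sits on the ring carbon right next to it. In `C1CC1[CH2:8][Br:5]` the methylene carbon is C8, and it bears the bromine Br5 and a cyclopropyl ring. We write the whole step on the board: `COc1cccc[n:2]1.C1CC1[CH2:8][Br:5]>>COc1cccc[n+:2]1[CH2:8]C1CC1.[Br-:5]`. As drawn, from left to right, this step is a Menshutkin-type alkylation of an azine at nitrogen by an alkyl halide. One bond forms and one breaks: N2-C8 forms, and C8-Br5 breaks. As drawn, the ring nitrogen ends with a formal positive charge, and the bromine ends as bromide.

What would one expect from these drawings alone? The forecaster pictured N2 attacking C8 from the side opposite Br5. The forecaster thought that bromide would be a good leaving group. The forecaster expected the methoxy group next to N2 and the cyclopropyl ring on C8 to push the barrier upward. The forecaster reasoned that a charge-separated pair formed from neutral partners would put the transition state late. It expected C8-Br5 to lengthen noticeably before N2-C8 had formed to any great degree, so that the breaking bond would lead. It expected the whole change to pass in one concerted stage.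

Now we walk along the path from the reactant end, with N2-C8 and C8-Br5 in view. We keep both lengths on the board at each place where we stop. First the ground rules: barriers are counted from the complex of the two partners; unless something else is named they are given in electronic energy, in a conductor-like polarizable continuum model of acetonitrile, at B3LYP-D3(BJ)/ma-def2-SVP (with p functions on hydrogen); the geometries were optimised in that medium too. By bond order is meant the Wiberg bond order in the IAO basis.

Where on the path is the transition state? The transition state lies at 45% of the stretch of the path in which the bonds change. At that place we look at N2-C8 and C8-Br5, and at 45% of the stretch of the path in which the bonds change the electronic energy at B3LYP-D3(BJ)/ma-def2-SVP (with p functions on hydrogen) in a conductor-like polarizable continuum model of acetonitrile is 13.9 kcal/mol above the complex of the two partners, with N2-C8 at 2.35 Å (bond order 0.21), C8-Br5 at 2.61 Å (0.40).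

How high is this climb? We have a barrier in electronic energy above the complex of the two partners at ωB97M-V/def2-TZVP//B3LYP-D3(BJ)/ma-def2-SVP (with p functions on hydrogen) in a conductor-like polarizable continuum model of acetonitrile that comes to 19.0 kcal/mol. Beside it stands a barrier in electronic energy above the complex of the two partners at B3LYP-D3(BJ)/ma-def2-SVP (with p functions on hydrogen) in a conductor-like polarizable continuum model of acetonitrile that comes to 13.9 kcal/mol. The blind forecast of 23.0 kcal/mol for the barrier in electronic energy above the complex of the two partners at B3LYP-D3(BJ)/ma-def2-SVP (with p functions on hydrogen) in a conductor-like polarizable continuum model of acetonitrile lies 9.1 kcal/mol over the calculated value.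

How far has each bond come at this saddle point? At the transition state, N2-C8 is less advanced than C8-Br5. On where the saddle point stands, the blind forecast that the transition state would be late does not hold: judged by how far the bond changes have come at the transition state, 40% on average (under 40% early, over 60% late), the transition state is central; the per cent of the stretch says where it lies on the way, which is another measure.

Do the two bonds change together or one after the other? C8-Br5 is half changed at 39% of the stretch of the path in which the bonds change, and N2-C8 is half changed at 66% of that stretch. The blind forecast that C8-Br5 would change before N2-C8 along the path holds: along the path C8-Br5 changes before N2-C8. As to the shape of the change, the forecast that the path would run in one stage holds: along the path the bonds change in one stage.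

Then we turn to N2-C8 and C8-Br5 again, and at 77% of the stretch of the path in which the bonds change the electronic energy at B3LYP-D3(BJ)/ma-def2-SVP (with p functions on hydrogen) in a conductor-like polarizable continuum model of acetonitrile is 6.3 kcal/mol above the complex of the two partners, with N2-C8 at 1.94 Å (bond order 0.60), C8-Br5 at 2.97 Å (0.09). The point at 77% of that stretch is not the path's end: its energy stands 26.3 kcal/mol above the minimum at the product end of the path. The step comes with a -20.0 kcal/mol reaction energy in electronic energy between the minima at the two ends of the path at B3LYP-D3(BJ)/ma-def2-SVP (with p functions on hydrogen) in a conductor-like polarizable continuum model of acetonitrile.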